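How much of the product already exists at the saddle point of this step? The reaction as drawn is `F[C:2]F.C[C:9](C)=[CH:3]C(F)(F)F>>C[C:9]1(C)[C:2](F)(F)[C@H:3]1C(F)(F)F`. The step drawn here, read from left to right, is an addition of a singlet carbene to an alkene (cyclopropanation). Partner A is `F[C:2]F`, which bears C2, and partner B is `C[C:9](C)=[CH:3]C(F)(F)F`, which bears C3 and C9.

C2 carries two fluorine atoms. C9 carries two methyl groups, C3 carries one hydrogen and the trifluoromethyl group, and these two carbons are joined by the double bond. Two bonds form, C2-C9 and C2-C3, and C9-C3 drops to a single bond. The product is built on a three-membered ring. The two ends of the double bond carry different groups. Do the new bonds stand alike at the saddle point, or does one end of the double bond lie closer to C2?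

Charges are IAO charges and bond orders are Wiberg bond orders in the IAO basis, at B3LYP-D3(BJ)/def2-SVP. The optimised saddle point has lengths of 2.59 Å for C2-C9 and 1.98 Å for C2-C3 at the transition state. Its bond orders are C2-C9 with a bond order of 0.30 and C2-C3 with a bond order of 0.44. As for the distance travelled, C2-C9 has covered 30% of the way to its product bond order, and C2-C3 has covered 45% of the way to its product bond order. On average the two forming bonds stand at 38% of their change in bond order, and the structure has a synchronicity of 0.80 at the transition state. The drawn double bond appears there as C9-C3 with a bond order of 1.45 at the transition state. Where does this point lie between the two ends of the path? The saddle point is early, and the path runs in one stage.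

Which partner gives up electrons on the way to the saddle point? Partner B has given up 0.16 e of charge at the transition state.

What does it cost to bend each partner into its shape at the saddle point, and what is returned? For the energies, what follows is electronic energy at B3LYP-D3(BJ)/def2-TZVP on geometries from B3LYP-D3(BJ)/def2-SVP in the gas phase, with each barrier counted from the complex of the two partners, wherever nothing else is named. The electronic distortion energy of partner A at B3LYP-D3(BJ)/def2-SVP in the gas phase, 1.2 kcal/mol, is smaller than that of partner B, 6.8 kcal/mol. Between the two partners the calculation finds an electronic interaction energy of -7.9 kcal/mol between the two distorted partners at the transition state at B3LYP-D3(BJ)/def2-SVP in the gas phase.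

How high does the saddle point stand, and where does the step end? The step has a barrier of 7.4 kcal/mol above the complex of the two partners, in electronic energy at B3LYP-D3(BJ)/def2-TZVP//B3LYP-D3(BJ)/def2-SVP in the gas phase. The path closes with a -41.8 kcal/mol reaction energy between the minima at the two ends of the path, in electronic energy at B3LYP-D3(BJ)/def2-TZVP//B3LYP-D3(BJ)/def2-SVP in the gas phase.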